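`[CH2:1]=[CH:10][O-:2].CO[C:3]([C:8](F)=[CH2:5])=[O:4]`

One bond has to be made here, C1-C5, and nothing is drawn as broken. The reaction as drawn is `[CH2:1]=[CH:10][O-:2].CO[C:3]([C:8](F)=[CH2:5])=[O:4]>>CO/[C:3](=[C:8](\F)[CH2:5][CH2:1][CH:10]=[O:2])[O-:4]`. As drawn, from left to right, this step is a Michael addition of an enolate or phenolate through carbon.

Take the partner `[CH2:1]=[CH:10][O-:2]`. Its methylene end is C1, double-bonded to C10, and C10 carries O2, which holds the negative charge. The other partner, `[CH2:5]=[C:8](F)[C:3](=[O:4])OC`, has a methylene end too: C5, double-bonded to C8. C8 carries a fluorine and the ester carbon C3; C3 is double-bonded to O4 and also carries the methoxy group.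

Now read the product, `CO/[C:3]([O-:4])=[C:8](\F)[CH2:5][CH2:1][CH:10]=[O:2]`. The new bond joins the two methylene ends, so the atoms C8, C5, C1 and C10 form one unbroken chain. Along one side of the drawing, C1-C10 drops to a single bond and C10-O2 rises to a double bond, which leaves an aldehyde end with C10 keeping its one hydrogen. Along the other side, C5-C8 drops to a single bond, C8-C3 rises to a double bond and C3-O4 drops to a single bond. The negative charge is now drawn on O4. C1 and C5 each hold two hydrogens in the drawn product. The fluorine stays on C8 and the methoxy group stays on C3.

Anyone planning this step wants two things from the calculation: the height of the climb and the place of its top along the path. Barriers are counted from the complex of the two partners; unless something else is named they are given in electronic energy, in a conductor-like polarizable continuum model of dimethyl sulfoxide, at B3LYP-D3(BJ)/ma-def2-SVP (with p functions on hydrogen); the geometries were optimised in that medium too. Charges are IAO charges and bond orders are Wiberg bond orders in the IAO basis. The path has a single stage.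

The pair to watch is C1 and C5: at 4% of the stretch of the path in which the bonds change the electronic energy at B3LYP-D3(BJ)/ma-def2-SVP (with p functions on hydrogen) in a conductor-like polarizable continuum model of dimethyl sulfoxide is 2.2 kcal/mol above the complex of the two partners, with C1-C5 at 2.90 Å (bond order 0.06).

Where does the transition state lie? The transition state comes at 57% of the stretch of the path in which the bonds change. How high is it? The computed path has a barrier in electronic energy above the complex of the two partners at B3LYP-D3(BJ)/ma-def2-SVP (with p functions on hydrogen) in a conductor-like polarizable continuum model of dimethyl sulfoxide that comes to 4.8 kcal/mol. Beside that stands a barrier in electronic energy above the complex of the two partners at ωB97M-V/def2-TZVP//B3LYP-D3(BJ)/ma-def2-SVP (with p functions on hydrogen) in a conductor-like polarizable continuum model of dimethyl sulfoxide that comes to 11.9 kcal/mol.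

How far has the bond change come at that transition state? Judged by how far the bond change has come at the transition state, 35% (under 40% early, over 60% late), the transition state is early; the per cent of the stretch says where it lies on the way, which is another measure. And where on the stretch does C1-C5 reach the middle of its change? C1-C5 reaches half of its change at 67% of the stretch of the path in which the bonds change.

Now C1 and C5 again: at 76% of the stretch of the path in which the bonds change the electronic energy at B3LYP-D3(BJ)/ma-def2-SVP (with p functions on hydrogen) in a conductor-like polarizable continuum model of dimethyl sulfoxide is 2.5 kcal/mol above the complex of the two partners, with C1-C5 at 2.00 Å (bond order 0.61).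

The point at 76% of that stretch is not the path's end: its energy stands 12.6 kcal/mol above the minimum at the product end of the path. The calculation gives a -10.1 kcal/mol reaction energy in electronic energy between the minima at the two ends of the path at B3LYP-D3(BJ)/ma-def2-SVP (with p functions on hydrogen) in a conductor-like polarizable continuum model of dimethyl sulfoxide.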